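`C1CC1[N+:2](=[CH2:1])[O-:4].C/[CH:3]=[CH:6]/C=O>>C[C@H:3]1[O:4][N:2](C2CC2)[CH2:1][C@@H:6]1C=O`

`COC(=O)C[N+:2](=[CH2:1])[O-:4].C/[CH:3]=[CH:6]/C=O>>COC(=O)C[N:2]1[CH2:1][C@H:6](C=O)[C@@H:3](C)[O:4]1`

Read from left to right, both reactions drawn here are of one class: each is a 1,3-dipolar cycloaddition of a nitrone to an alkene.

The cyclopropyl member and the (methoxycarbonyl)methyl member share the alkene, crotonaldehyde, drawn with a trans double bond between C3 and C6, a methyl group on C3 and a formyl group on C6. They also share the nitrone core: a methylene carbon, C1, doubly bonded to a positively charged N2, which also carries the negatively charged oxygen O4. In each reaction two bonds form, C1-C6 and O4-C3, and no bond breaks outright. C1-N2 drops to a single bond, and so does C6-C3. The one group that is changed sits on N2, the middle atom of the dipole. In the cyclopropyl member it is a three-membered carbon ring, joined to N2 through one ring carbon; in the (methoxycarbonyl)methyl member it is a methylene carbon carrying a methyl ester. N2 itself forms no new bond, and the group stands next to C1 and O4, each of which gains one. Each product is an isoxazolidine, a saturated five-membered ring of C1, N2, O4, C3 and C6. It carries the methyl group on C3, the formyl group on C6 and the changed group on N2.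

Both members' barriers are counted from the separated molecules; all barriers here come from one level, B3LYP-D3(BJ)/def2-SVP, in the gas phase; two barriers that lie 1.0 kcal/mol or less apart count as too close to call; the geometries come from B3LYP-D3(BJ)/def2-SVP for both kinds of energy, the harmonic frequencies from the same level; a free energy here means 298.15 K and an ideal gas at 1 atm for every molecule; two freely moving molecules have become one body at the saddle point, which trades translation and rotation for vibration, and the free energy counts this trade where the electronic energy does not. The members are compared by their exo transition states, and the endo ones are left out.

For the cyclopropyl member the barrier in electronic energy is 8.8 kcal/mol, for the (methoxycarbonyl)methyl member it is 3.6 kcal/mol: the two lie 5.2 kcal/mol apart, and the (methoxycarbonyl)methyl member has the lower barrier.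

The barriers in free energy are 23.3 kcal/mol for the cyclopropyl member and 19.9 kcal/mol for the (methoxycarbonyl)methyl member; the gap is 3.4 kcal/mol, and the lower barrier is the (methoxycarbonyl)methyl member's.

With the change of the kind of energy the cyclopropyl member's barrier moves by +14.5 kcal/mol and the (methoxycarbonyl)methyl member's by +16.3 kcal/mol; with its sign, as the (methoxycarbonyl)methyl member's barrier less the cyclopropyl member's, the gap reads -5.2 kcal/mol and then -3.4 kcal/mol: a move of 1.8 kcal/mol.

Over 161 counted pairs, made of 208 reactions of this class, 14.5 kcal/mol is the median size of a barrier's move and 0.5 kcal/mol that of a gap's; eight of ten gaps move by 0.8 kcal/mol or less; the order that is called in electronic energy, in 97 pairs, stands in free energy in 80, is turned round in none and is too close to call in 17; the count holds this pair too.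

Where a further pair of the class comes in, carry the gap over from electronic energy to free energy unchanged and allow 0.8 kcal/mol, which covers eight cases of ten; against a gap's 0.5 kcal/mol, a barrier's own median move is 14.5 kcal/mol: twice as much or more; what is counted is how the change of the kind of energy carries through a pair, not the error of the harmonic treatment.

Worked on this pair: a move of 1.8 kcal/mol, beyond the 0.8 kcal/mol that eight of ten keep; the (methoxycarbonyl)methyl member has the lower barrier in electronic energy and in free energy alike: the order holds.

How often such an estimate holds was counted on some computed cases of the class; for further cases it may hold less often.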